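Look at what you have been given before you think about energies. The azide is `N#CC[N:8]=[N+:9]=[N-:2]`, and the alkyne is `C[Si](C)(C)[C:3]#[CH:4]`. Read along the azide from the left: a cyano group, a methylene, and then a chain of three nitrogens. The methylene links the cyano group to N8, so N8 is the substituted nitrogen. N9 stands in the middle of the chain, and N2 is the terminal nitrogen, with no group on it. On the alkyne, C3 carries the trimethylsilyl group and C4 carries a hydrogen. So each molecule has one reacting end with a group on it and one without.

What can these two molecules do with each other? Each alkyne carbon has to bond to one end of the azide, and there are two ways to pair them. On the substituted carbon at substituted nitrogen path, N8-C3 forms and N2-C4 forms, and you arrive at `C[Si](C)(C)[c:3]1[cH:4][n:2][n:9][n:8]1CC#N`. On the substituted carbon at terminal nitrogen path, N8-C4 forms and N2-C3 forms, and you arrive at `C[Si](C)(C)[c:3]1[cH:4][n:8](CC#N)[n:9][n:2]1`. Each product has a five-membered ring of three nitrogens and two carbons. One product has the two groups on neighbouring ring atoms, C3 and N8. The other has C4 between them.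

Which pairing would you back from the structures alone? The forecaster mistook N2 for the nucleophilic end, which in an azide is the substituted nitrogen, N8. On that mistaken premise, the forecaster thought that N2 would seek the alkyne carbon best able to accept negative charge. The forecaster argued that a silyl group would stabilise negative charge on its own carbon, and that N2 should therefore go to C3, but this reasoning is probably backwards, since such stabilisation would steer a nucleophile to C4. The forecaster reasoned that N8 would then pair with C4. The forecaster pictured the trimethylsilyl group and the cyanomethyl group forced together on the rival path. The forecaster argued that this contact would raise the transition state. The forecaster expected that the substituted carbon at terminal nitrogen path would have the lower barrier.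

The level is ωB97M-V/def2-TZVP//B3LYP-D3(BJ)/def2-SVP in the gas phase and the energies are given in electronic energy, unless something else is named; a barrier is counted from the separated molecules. The blind forecast that the substituted carbon at terminal nitrogen path would have the lower barrier does not hold: the barrier in electronic energy above the separated molecules at ωB97M-V/def2-TZVP//B3LYP-D3(BJ)/def2-SVP in the gas phase on the substituted carbon at substituted nitrogen path, 17.9 kcal/mol, and that on the substituted carbon at terminal nitrogen path, 16.9 kcal/mol, are about the same.

What do the two transition states look like? By bond order is meant the Wiberg bond order in the IAO basis, by charge the IAO charge, at B3LYP-D3(BJ)/def2-SVP. Take the path that joins N8 to C3. There, N2-C4 at the transition state of the substituted carbon at substituted nitrogen path, 2.01 Å, is shorter than N8-C3, 2.34 Å. Now take the other path, the one that joins N8 to C4. N2-C3 at the transition state of the substituted carbon at terminal nitrogen path, 2.21 Å, is longer than N8-C4, 2.17 Å. How far has each of these two bonds come? At the transition state of the substituted carbon at terminal nitrogen path, N2-C3 and N8-C4 are about equally far along. And where do the two saddle points sit on their paths? The transition state is early in both paths.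

Now look at the charges, atom by atom. What does the terminal nitrogen carry? The charge on N2 at the transition state of the substituted carbon at substituted nitrogen path, -0.14 e, and that at the transition state of the substituted carbon at terminal nitrogen path, -0.14 e, are about the same. For the alkyne carbons you read -0.27 e on C3 at the transition state of the substituted carbon at substituted nitrogen path, with -0.17 e on C4. For the same two carbons you then read -0.32 e on C3 at the transition state of the substituted carbon at terminal nitrogen path, with -0.16 e on C4.

What about the two products, once the rings are closed? The calculation has an answer here too: the reaction energy in electronic energy between the separate, relaxed molecules of the two sides at ωB97M-V/def2-TZVP//B3LYP-D3(BJ)/def2-SVP in the gas phase on the substituted carbon at substituted nitrogen path, -69.7 kcal/mol, is lower than that on the substituted carbon at terminal nitrogen path, -67.1 kcal/mol.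

Now put the two barriers side by side. The barrier in electronic energy above the separated molecules at ωB97M-V/def2-TZVP//B3LYP-D3(BJ)/def2-SVP in the gas phase of the substituted carbon at terminal nitrogen path and that of the substituted carbon at substituted nitrogen path lie 1.0 kcal/mol apart, which counts as about the same. The substituted carbon at terminal nitrogen path and the substituted carbon at substituted nitrogen path lie too close to name a winner. And what do you see if you take the energies from the method that built the geometries? The barrier in electronic energy above the separated molecules at B3LYP-D3(BJ)/def2-SVP in the gas phase on the substituted carbon at substituted nitrogen path, 10.5 kcal/mol, and that on the substituted carbon at terminal nitrogen path, 10.6 kcal/mol, are about the same.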